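Looking at `C[N:2]([C:8](N)=[O:1])[C:6](N)=O` next to `C/[N:2]=[C:8](\N)[O:1][C:6](N)=O`, the forecaster thought at once of an acyl group sliding from nitrogen to oxygen within one molecule. Let us draw what the structures themselves say. The central nitrogen N2 carries a methyl group and two carbamoyl carbons, C6 and C8. The oxygen O1 is the carbonyl oxygen on C8. In the product C6 sits on O1. So C6-O1 forms and N2-C6 breaks. N2-C8 rises to a double bond, and C8-O1 drops to a single bond. The reacting atoms N2, C8, O1 and C6 close a ring of four atoms at the transition state.

Now the forecaster's line of thought. The forecaster pictured C6 held between the departing nitrogen and the arriving oxygen in that small ring. It reasoned that nothing in the molecule would offer an easier relay, so the barrier should be high. The forecaster thought the amino groups would make C6 a poorer partner for O1, while they should steady the acyl fragment as it turns partly cationic. The forecaster judged the product to be the poorer of the two minima, so it expected a late transition state. From that the forecaster inferred that the new carbon-oxygen contact should already be fairly short and that the old carbon-nitrogen bond should be long.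

We turn to the geometry of the saddle point. At the outset the calculation gives N2-C6 measuring 1.44 Å at the reactant end of the path. At the top of the path it gives 1.74 Å for C6-O1 and 1.94 Å for N2-C6 at the transition state. The finished bond appears as C6-O1 measuring 1.41 Å at the product end of the path. The saddle point carries a single imaginary frequency of 430i cm-1, and the path has a single stage.

How far have the bonds changed at that point? A word on definitions: charges are IAO charges and bond orders are Wiberg bond orders in the IAO basis, at B3LYP-D3(BJ)/def2-SVP. The calculation gives a bond order of 0.48 for C6-O1 at the transition state and a bond order of 0.38 for N2-C6. In the other two ring bonds it gives a bond order of 1.47 for N2-C8 and a bond order of 1.22 for C8-O1. As a single figure for the position, on average the two forming and breaking bonds stand at 58% of their change in bond order. For the migrating carbon the calculation gives C6 with a charge of 0.50 e at the reactant end of the path and then C6 with a charge of 0.57 e at the transition state.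

Now we need energies, and a convention for them: what follows is electronic energy at ωB97M-V/def2-TZVP on geometries from B3LYP-D3(BJ)/def2-SVP in the gas phase wherever nothing else is named, with each barrier counted from the minimum at the reactant end of the path. For the height of the saddle point, on this one geometry the barrier in electronic energy above the minimum at the reactant end of the path in the gas phase comes to 53.5 kcal/mol at B3LYP-D3(BJ)/def2-SVP, 53.8 kcal/mol at M06-2X/def2-TZVP and 51.7 kcal/mol at ωB97M-V/def2-TZVP. Across the whole step the calculation gives a reaction energy of 23.2 kcal/mol in electronic energy between the minima at the two ends of the path at ωB97M-V/def2-TZVP//B3LYP-D3(BJ)/def2-SVP in the gas phase.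

We go through the items one at a time. On the forming bond: the blind forecast of 1.85 Å for C6-O1 at the transition state came out 0.11 Å too long, which counts as a hit. On the breaking bond: the forecast of 1.95 Å for N2-C6 came out 0.01 Å too long, which counts as a hit. On where the saddle point lies: the blind forecast that the transition state would be late does not hold: the saddle point is central. On the energy: the blind forecast of 38.0 kcal/mol for the barrier in electronic energy above the minimum at the reactant end of the path at ωB97M-V/def2-TZVP//B3LYP-D3(BJ)/def2-SVP in the gas phase came out 13.7 kcal/mol too low.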